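`C/[CH:3]=[N+:7]1/CCC(=O)[N-:2]1.N#CC[N:5]=[CH2:9]`

The first molecule carries a methyl group and a hydrogen on C3, the carbon of the C3-N7 double bond. N7 bears the formal positive charge, and N2, its neighbour in the ring, bears the formal negative charge. A carbonyl group stands directly on N2. The ring of this molecule is five-membered, and two methylene groups complete it beside the carbonyl group and the two nitrogens. The second molecule is an imine: C9 is a bare methylene end, and N5 carries a cyanomethyl group.

Drawn as a whole, the step is `C/[CH:3]=[N+:7]1/CCC(=O)[N-:2]1.N#CC[N:5]=[CH2:9]>>C[C@H:3]1[N:7]2CCC(=O)[N:2]2[CH2:9][N:5]1CC#N`.

The step drawn here, read from left to right, is a 1,3-dipolar cycloaddition of an azomethine imine to an imine.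

C3-N5 forms, N2-C9 forms, C3-N7 drops to a single bond, and N5-C9 drops to a single bond. The new bonds join the two molecules at both ends, so a second ring closes, and N2 and N7 belong to both rings. The saddle point of this step is endo.

How high does that saddle point lie? And once the kind of energy changes, which number carries the name of the barrier? Every figure below belongs to one and the same optimised structure; what differs is what is counted.

Here the level is ωB97M-V/def2-TZVP//B3LYP-D3(BJ)/def2-SVP in the gas phase, energies are told in electronic energy and a barrier is measured from the separated molecules, save where something else is named.

The bare electronic energy places the saddle point at a barrier of 5.8 kcal/mol above the separated molecules, in electronic energy at ωB97M-V/def2-TZVP//B3LYP-D3(BJ)/def2-SVP in the gas phase. Zero-point energy enters next, and the calculation arrives at a barrier of 7.9 kcal/mol above the separated molecules, in electronic energy with zero-point energy at ωB97M-V/def2-TZVP//B3LYP-D3(BJ)/def2-SVP in the gas phase. The thermal terms of the enthalpy then bring a barrier of 7.0 kcal/mol above the separated molecules, in enthalpy at ωB97M-V/def2-TZVP//B3LYP-D3(BJ)/def2-SVP in the gas phase.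

The free energy of activation is the free-energy difference between the saddle point and the separated molecules, the quantity that transition state theory places in the exponent of the rate constant. This saddle point carries a barrier of 21.9 kcal/mol above the separated molecules, in free energy (harmonic, 1 atm) at ωB97M-V/def2-TZVP//B3LYP-D3(BJ)/def2-SVP in the gas phase. Handling the low modes differently leaves it with a barrier of 22.1 kcal/mol above the separated molecules, in free energy (low modes after Grimme, 1 atm) at ωB97M-V/def2-TZVP//B3LYP-D3(BJ)/def2-SVP in the gas phase.

The standard state is the remaining choice. With the harmonic treatment, the other standard state yields a barrier of 20.0 kcal/mol above the separated molecules, in free energy (harmonic, 1 M) at ωB97M-V/def2-TZVP//B3LYP-D3(BJ)/def2-SVP in the gas phase. With the low-mode treatment, the same change yields a barrier of 20.2 kcal/mol above the separated molecules, in free energy (low modes after Grimme, 1 M) at ωB97M-V/def2-TZVP//B3LYP-D3(BJ)/def2-SVP in the gas phase.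

The path ends at the bicyclic product `C[C@@H]1N(CC#N)CN2C(=O)CCN12`. The step has a reaction energy that comes to -18.9 kcal/mol between the minima at the two ends of the path, in electronic energy at ωB97M-V/def2-TZVP//B3LYP-D3(BJ)/def2-SVP in the gas phase. The step also carries a reaction energy that comes to -14.5 kcal/mol between the minima at the two ends of the path, in electronic energy at B3LYP-D3(BJ)/def2-SVP in the gas phase.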